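Two bonds are at stake in `N#C[C:6]1(C#N)[CH2:3][N:2]1c1cccnc1>>N#C[C-:6](C#N)[N+:2](c1cccnc1)=[CH2:3]`: C6-C3 breaks and N2-C3 rises to a double bond. The step drawn here, read from left to right, is a ring opening of an aziridine to an azomethine ylide. No bond forms between atoms that are unbonded in the reactant, and the two sides are isomers, each neutral overall. The reactant holds a three-membered ring of C6, C3 and N2. C6 carries two cyano groups and no hydrogen, and its four bonds run to N2, to C3 and to the two cyano carbons. C3 is a methylene carbon, bonded in the ring to C6 and N2 and carrying two hydrogens. N2 has no hydrogen: its third bond leads out of the ring to a pyridine ring, at a carbon separated from the pyridine nitrogen by one further ring carbon. No atom of the reactant carries a formal charge. None of the bonds within the cyano groups or the pyridine ring changes between the two sides. The third bond of the three-membered ring stays in place, drawn single on both sides. In the product the ring is gone and an open chain of three reacting atoms stands in its place: C3 is a terminal methylene end doubly bonded to N2, N2 bears a formal positive charge, and C6 bears a formal negative charge beside its two cyano groups. Electronic energies in the gas phase, barriers from the reactant at its lowest located minimum; both levels on geometries from B3LYP-D3(BJ)/def2-SVP. The barrier of this step: 25.0 kcal/mol at B3LYP-D3(BJ)/def2-SVP; 25.6 kcal/mol at B3LYP-D3(BJ)/def2-TZVP; the move, +0.6 kcal/mol. Its class, 57 steps computed alike, has a median of +0.6 kcal/mol for that change, with eight of ten from 0.0 kcal/mol to +0.6 kcal/mol: this step lies at the upper edge of that span. Add the class's median to a barrier at B3LYP-D3(BJ)/def2-SVP: in eight of ten or more of these steps the sum lay within 0.6 kcal/mol of the barrier at B3LYP-D3(BJ)/def2-TZVP; on a next step of the class allow for as much. For this step the sum is 25.6 kcal/mol and the barrier at B3LYP-D3(BJ)/def2-TZVP 25.6 kcal/mol: 0.0 kcal/mol apart, within the allowance. With the geometries unchanged, a better level, ωB97M-V/def2-TZVP, gives this step a barrier of 33.1 kcal/mol.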